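The methoxy member: `CO[C:9]1=[CH:6][C:7](=O)[C@H:2]1C>>CO/[C:9]([CH:6]=[C:7]=O)=[CH:2]\C`

The 4-(trifluoromethyl)phenyl member: `C[C@H:2]1[C:7](=O)[CH:6]=[C:9]1c1ccc(C(F)(F)F)cc1>>C/[CH:2]=[C:9](\c1ccc(C(F)(F)F)cc1)[CH:6]=[C:7]=O`

As drawn, from left to right, either reaction is an electrocyclic ring opening of a cyclobutenone to a vinylketene.

What stays the same in both reactions is the skeleton: a four-membered carbon ring holding a ketone, a ring double bond and a ring carbon with a methyl group. Going round it by label: C2 carries the methyl group and one hydrogen, C7 is the carbonyl carbon, C6 carries one hydrogen, and C9 is joined to C6 by the ring double bond and to C2 by a single bond. In both members C7-C2 breaks, and no new bond forms. That opens the ring into a chain of the same four carbons, with C2 and C7 as its ends. In the same step C6-C9 drops to a single bond, while C9-C2 and C7-C6 each rise to a double bond. The carbonyl oxygen stays on C7.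

The one group that is changed sits on C9: a methoxy group, bound through its oxygen, in the methoxy member, and a benzene ring with a trifluoromethyl group para to the attachment point in the 4-(trifluoromethyl)phenyl member. C9 is not an end of the breaking bond. It is bonded directly to C2, so the group sits next to an atom that loses a bond, on a carbon standing in both C6-C9 and C9-C2.

Each product is a vinylketene: C7 is the ketene carbon, double-bonded to its oxygen and to C6, and C6 is joined to C9, which keeps the changed group and is double-bonded to C2, with the methyl group on C2.

At 1.0 kcal/mol or less a gap counts as too close to call; a barrier means, for both members, the height above the reactant at its lowest located minimum; the kind of energy and the level stay the same throughout: electronic energy, at B3LYP-D3(BJ)/def2-SVP; the energies in both media rest on the geometries optimised in the gas phase.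

In the gas phase, the methoxy member has a barrier of 23.8 kcal/mol and the 4-(trifluoromethyl)phenyl member one of 25.0 kcal/mol; the methoxy member's is the lower by 1.2 kcal/mol.

In a conductor-like polarizable continuum model of acetonitrile the calculation gives 26.0 kcal/mol for the methoxy member and 27.1 kcal/mol for the 4-(trifluoromethyl)phenyl member; the methoxy member's is the lower by 1.1 kcal/mol.

With the change of medium the methoxy member's barrier moves by +2.2 kcal/mol and the 4-(trifluoromethyl)phenyl member's by +2.1 kcal/mol: the gap (the 4-(trifluoromethyl)phenyl member's barrier less the methoxy member's) goes from +1.2 kcal/mol to +1.1 kcal/mol and so moves by 0.1 kcal/mol.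

With 350 pairs of 307 reactions of this class counted, a barrier's move has a median size of 1.4 kcal/mol, a gap's move one of 0.4 kcal/mol, and eight of ten gaps move by no more than 0.7 kcal/mol; 237 of the pairs have a gap that is called in the gas phase: in the conductor-like model of acetonitrile the order is kept in 213 of these, turned round in none and too close to call in 24; the count holds this pair too.

As for a further pair of this class, the gap in the gas phase stands for the gap in the conductor-like model of acetonitrile, give or take 0.7 kcal/mol in eight cases of ten; a barrier by itself moves by 1.4 kcal/mol in the median, at least twice as far as a gap (0.4 kcal/mol); the 0.7 kcal/mol comes from the spread of the gaps' moves and holds nothing of the error of the continuum model.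

This pair's own move of the gap, 0.1 kcal/mol, lies within the 0.7 kcal/mol of eight in ten; the methoxy member has the lower barrier in the gas phase and in the conductor-like model of acetonitrile alike: the order holds.

How often such an estimate holds was counted on some computed cases of the class; for further cases it may hold less often.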